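The reactant end of the path has two separate molecules: on one side the diazo compound `CC[C:2](C)=[N+:3]=[N-:9]`, on the other the alkyne `CCOC[C:7]#[CH:6]`. In the diazo compound C2 carries a methyl group and an ethyl group and is doubly bonded to N3, and N3 is doubly bonded to the terminal N9. N3 bears a formal positive charge and N9 a formal negative charge. In the alkyne a triple bond joins C7 to C6; C6 is the terminal carbon with its hydrogen, and C7 carries the ethoxymethyl group. The structure drawn at the other end of the path is `CCOC[C:7]1=[CH:6][N:9]=[N:3][C@@:2]1(C)CC`. The step drawn here, read from left to right, is a 1,3-dipolar cycloaddition of a diazo compound to an alkyne.

Read from the drawing, two bonds form, C2-C7 and N9-C6. The drawn product has a five-membered ring and carries no formal charges. C2-N3 drops to a single bond. C7-C6 is a triple bond on the left of the arrow and a double bond on the right. What is open is where these atoms stand along the way, how high the path climbs and where its top lies.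

For all that comes, unless something else is named, an energy here is an electronic energy at B3LYP-D3(BJ)/def2-SVP in the gas phase and a barrier is counted from the complex of the two partners. Charges are IAO charges and bond orders are Wiberg bond orders in the IAO basis.

How far apart do C2 and C7 stand, and N9 and C6, at the opening of the stretch? The point at 2% of the stretch of the path in which the bonds change has an electronic energy at B3LYP-D3(BJ)/def2-SVP in the gas phase of 7.6 kcal/mol above the complex of the two partners, with 2.67 Å for C2-C7 (bond order 0.06), 2.58 Å for N9-C6 (0.07).

Where does the transition state lie on the path? The transition state comes at 33% of the stretch of the path in which the bonds change.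

How high is the transition state? The calculation gives a barrier that comes to 13.6 kcal/mol in electronic energy above the complex of the two partners at B3LYP-D3(BJ)/def2-SVP in the gas phase. Beside it stands a barrier that comes to 15.4 kcal/mol in electronic energy above the complex of the two partners at ωB97M-V/def2-TZVP//B3LYP-D3(BJ)/def2-SVP in the gas phase.

How far have the bond changes come at that transition state? Judged by how far the bond changes have come at the transition state, 25% on average (under 40% early, over 60% late), the transition state is early; the per cent of the stretch says where it lies on the way, which is another measure. Along the path the bonds change in one stage.

Beyond the top of the path, how long are C2-C7 and N9-C6? The point at 74% of the stretch of the path in which the bonds change has an electronic energy at B3LYP-D3(BJ)/def2-SVP in the gas phase of 13.7 kcal/mol below the complex of the two partners, with 1.84 Å for C2-C7 (bond order 0.80), 1.82 Å for N9-C6 (0.79).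

The path goes on beyond the point at 74% of that stretch: the energy there is still 39.1 kcal/mol above the minimum at the product end of the path. Computed for the step is a reaction energy that comes to -52.8 kcal/mol in electronic energy between the minima at the two ends of the path at B3LYP-D3(BJ)/def2-SVP in the gas phase.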